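`C=[CH:2]C.[H]/N=[C:1](/C)[N:9](C)O`

How far is the barrier of this step corrected, and what margin do I keep for a further step like it?

Start with the ring of four atoms that the reacting atoms form at the saddle point: C1, C2, H2 and N9. Here is the reaction as drawn: `C=[CH:2]C.[H]/N=[C:1](/C)[N:9](C)O>>C[NH:9]O.[H]/N=[C:1](/C)[C:2](=C)C`. What changes in this step is this: a carbon-carbon bond forms, a hydrogen-nitrogen bond forms, a carbon-hydrogen bond breaks and a carbon-nitrogen bond breaks; the class of this step holds steps that start from two molecules, taken from a public data set and computed anew, that share one pattern of such changes with it. Of a structure only the changing bonds, and which of them have an atom in common, decide on membership; 10 non-hydrogen atoms is the largest member's size.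

Take the two starting molecules one at a time. One molecule is propene, and its reacting atom is the central carbon, C2. C2 carries H2, a methyl group and a double bond to a methylene end. The other molecule is built round C1, which carries a methyl group, a double bond to a nitrogen with one hydrogen on it, and a single bond to N9. N9 also carries a methyl group and a hydroxyl group. Both molecules are neutral as drawn. Two bonds break: C2-H2 breaks and N9-C1 breaks. Two bonds form: C1-C2 forms and N9-H2 forms. In the products, C1 now bears C2 where it bore N9, and C2 bears C1 where it bore H2, while N9 now bears the former H2 and stands in a molecule of its own.

In this class two molecules meet at the saddle point; its barriers here are measured from the separated molecules, at B3LYP-D3(BJ)/def2-SVP, gas phase, on that level's own geometries and harmonic frequencies. The energy that vibrations keep at absolute zero, the zero-point energy, differs between starting point and saddle point: that difference is added to the electronic barrier. This step has an electronic barrier of 76.4 kcal/mol; with zero-point energy it stands at 73.8 kcal/mol: a correction of -2.6 kcal/mol. Four in five of 130 counted steps of the class show a correction from -2.6 kcal/mol to -0.4 kcal/mol, median -1.6 kcal/mol; this step's correction lies at the lower end of that range. A margin of 1.2 kcal/mol around the electronic barrier less 1.6 kcal/mol took in at least four in five of these steps: keep it for a further step. Applied here the rule yields 74.8 kcal/mol, the calculation 73.8 kcal/mol; that leaves 1.0 kcal/mol, which is inside the margin.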